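Look first at what sits on the reacting atoms of `COC/[C:9](C)=[S+:8]/[O-:2]`. C9 carries a methyl group and a methoxymethyl group, and it is double-bonded to S8. S8 has a positive formal charge and holds O2, which has a negative one. You are looking at a chain of three atoms, C9, S8 and O2, with a reactive atom at each end. Now take the second molecule, `FC(F)(F)[C:3]#[CH:7]`. C3 and C7 share a triple bond; C3 bears the trifluoromethyl group and C7 bears a hydrogen.

What can happen when the two meet? Each end of the chain has to find one alkyne carbon, and there are two ways to pair them. On the path named substituted carbon at carbon, C9-C3 forms and O2-C7 forms: `COC/[C:9](C)=[S+:8]/[O-:2].FC(F)(F)[C:3]#[CH:7]>>COC[C@@:9]1(C)[S:8][O:2][CH:7]=[C:3]1C(F)(F)F`. On the path named substituted carbon at oxygen, C9-C7 forms and O2-C3 forms: `COC/[C:9](C)=[S+:8]/[O-:2].FC(F)(F)[C:3]#[CH:7]>>COC[C@:9]1(C)[S:8][O:2][C:3](C(F)(F)F)=[CH:7]1`. In both products C9-S8 drops to a single bond, C3-C7 drops to a double bond and a ring closes through C9, S8, O2 and the two alkyne carbons, five atoms in all. The difference lies in the ring neighbour of the trifluoromethyl group: C9 in the first product, O2 in the second.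

What should you expect from the structures alone? The forecaster reasoned that C9 would be the nucleophilic end of the chain, with its two alkyl groups adding to its electron density, but was probably mistaken: in a chain of this kind that end is usually the oxygen. It reasoned that the trifluoromethyl group would pull density toward itself and leave C7 as the site best able to accept a nucleophile. From these premises the forecaster argued that the matching pair should be C9 with C7 and O2 with C3. The forecaster thought that C9 would also sit badly beside the trifluoromethyl group in the ring and that the small O2 would be the kinder neighbour. It judged that both effects would point the same way. The forecaster expected that the substituted carbon at oxygen path would have the lower barrier and guessed a figure for the gap.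

For the numbers ahead, the level is ωB97M-V/def2-TZVP//B3LYP-D3(BJ)/def2-SVP in the gas phase and the energies are given in electronic energy, unless something else is named; a barrier is counted from the separated molecules. Turning to the two barriers: the blind forecast that the substituted carbon at oxygen path would have the lower barrier does not hold: the barrier in electronic energy above the separated molecules at ωB97M-V/def2-TZVP//B3LYP-D3(BJ)/def2-SVP in the gas phase on the substituted carbon at carbon path, 19.5 kcal/mol, is lower than that on the substituted carbon at oxygen path, 21.8 kcal/mol. The blind forecast of 2.5 kcal/mol for the gap by which the substituted carbon at oxygen path would lie below the other, both barriers taken in electronic energy above the separated molecules at ωB97M-V/def2-TZVP//B3LYP-D3(BJ)/def2-SVP in the gas phase, came out 4.8 kcal/mol too large.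

How large is the separation in the calculation? The barrier in electronic energy above the separated molecules at ωB97M-V/def2-TZVP//B3LYP-D3(BJ)/def2-SVP in the gas phase of the substituted carbon at carbon path lies 2.3 kcal/mol below that of the substituted carbon at oxygen path. Between these two rivals, the substituted carbon at carbon path is favoured over the substituted carbon at oxygen path, of the paths computed.

What do the saddle points look like? The bond orders are of Wiberg's kind, in the IAO basis and the charges are IAO charges, at B3LYP-D3(BJ)/def2-SVP. Take the path joining C9 to C3. The optimised structure has C9-C3 at 2.37 Å and O2-C7 at 2.00 Å at the transition state of the substituted carbon at carbon path. How far has each of these bonds come? O2-C7 and C9-C3 are about equally far along at the transition state of the substituted carbon at carbon path. Its rival shows C9-C7 at 2.26 Å and O2-C3 at 2.12 Å at the transition state of the substituted carbon at oxygen path. And where do the two saddle points stand along their paths? The transition state is early in both paths.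

Now take the charges on the two alkyne carbons, path by path. The calculation places C3 with a charge of -0.18 e at the transition state of the substituted carbon at carbon path and C7 with a charge of -0.06 e. The other saddle point has C7 with a charge of -0.22 e at the transition state of the substituted carbon at oxygen path and C3 with a charge of -0.02 e. And what about C9 and O2? The two paths are about the same in the charge on C9 and the charge on O2, all at the transition state.

What about the two rings once they have closed? The reaction energy in electronic energy between the separate, relaxed molecules of the two sides at ωB97M-V/def2-TZVP//B3LYP-D3(BJ)/def2-SVP in the gas phase on the substituted carbon at oxygen path, -54.1 kcal/mol, is higher than that on the substituted carbon at carbon path, -58.0 kcal/mol. How does the same pair of barriers look with the method that gave the geometries? The barrier in electronic energy above the separated molecules at B3LYP-D3(BJ)/def2-SVP in the gas phase on the substituted carbon at oxygen path, 12.0 kcal/mol, is higher than that on the substituted carbon at carbon path, 8.2 kcal/mol.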